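In `C=[C:5](C)[C:8](=O)O.N/[CH:6]=[CH:3]\N>>C=[C:5](C)[CH:3](N)[CH:6](N)[C:8](=O)O`, two carbon-carbon bonds have to be made, C8-C6 and C5-C3, and one has to be broken, C8-C5. Steps of two public data sets, computed anew, with the same pattern of forming, breaking and order-changing bonds between the same elements make up its class.

What are the two molecules? One, `C=[C:5](C)[C:8](=O)O`, is methacrylic acid. Its C5 is an alkene carbon: it carries a methylene end through a double bond, a methyl group, and the carboxylic acid carbon C8 through a single bond. C8 carries a carbonyl oxygen and a hydroxyl group. The other molecule, `N/[CH:6]=[CH:3]\N`, is an ethene with one amino group and one hydrogen on each of its carbons, C3 and C6. Its two amino groups are drawn cis across the double bond.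

What changes among the reacting atoms? All four of them are carbon. The single bond C8-C5 breaks, and the two alkene carbons of the diamino partner enter the gap between C5 and C8. C3-C6 drops to a single bond. No bond to hydrogen or nitrogen stands among the bonds that change, and the methylene double bond on C5 is untouched.

What does the product hold that is new? It is one open chain, with C5 now bonded to C3 and the carboxylic acid group now on C6. C3 and C6 are both saturated carbons, and each bears an amino group and a hydrogen.

What shape do the reacting atoms take at the saddle point? There, C3, C5, C6 and C8 form a ring of four atoms.

Geometries from B3LYP-D3(BJ)/def2-SVP; on them electronic energies in the gas phase, barriers from the separated molecules. This step's barrier reads 61.0 kcal/mol at B3LYP/def2-SVP and 52.7 kcal/mol at B3LYP-D3(BJ)/def2-SVP, a move by -8.3 kcal/mol. The class's own record, 189 steps computed alike: a median move of -7.1 kcal/mol, eight of ten from -8.6 kcal/mol to -5.6 kcal/mol: this step lies inside that span. The barrier at B3LYP/def2-SVP with the class's median added came within 1.5 kcal/mol of the barrier at B3LYP-D3(BJ)/def2-SVP in eight of ten or more of these steps: allow for as much on a next step of the class. For this step too the sum came within the allowance: 53.9 kcal/mol, 1.2 kcal/mol from its barrier at B3LYP-D3(BJ)/def2-SVP; without the median added the miss is 8.3 kcal/mol; this step is itself among the 189 steps counted.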